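Start with the groups you can read off the drawing, `COC[C:6]#[C:2][CH2:1][O:3][S:7]c1ccccc1>>COC[C:6](=[C:2]=[CH2:1])[S@@:7](c1ccccc1)=[O:3]`: a methoxymethyl group on the alkyne carbon C6, a phenyl ring on S7, and a methylene carbon, C1, between the alkyne carbon C2 and O3. As drawn, from left to right, this step is a [2,3]-sigmatropic rearrangement of a propargylic sulfenate to an allenyl sulfoxide. What has to change between these atoms? You can see that the bond C6-S7 forms, which gives sulfur a carbon partner that it lacks in the reactant, and that C1-O3 breaks. Now look at the bonds in between. C2-C1 rises to a double bond, C6-C2 goes from triple to double, and O3-S7 rises to a double bond. And the saddle point, what does it look like? There the reacting atoms form a ring of five atoms. What is new in the product? C6 now bears S7 beside its methoxymethyl group, C1 is the methylene end of an allene, and S7 bears the phenyl ring, C6 and O3. Gas phase, electronic energies, barriers from the reactant at its lowest located minimum; the geometries come from B3LYP-D3(BJ)/def2-SVP. This step's barrier reads 22.6 kcal/mol at M06-2X/def2-TZVP and 21.2 kcal/mol at ωB97M-V/def2-TZVP, a move by -1.4 kcal/mol. Computed alike, 138 steps of its class show a median move of -1.9 kcal/mol; eight of ten of those steps lie between -2.5 kcal/mol and -1.2 kcal/mol: this step lies inside that span. Take the barrier at M06-2X/def2-TZVP of a next step computed alike and add the median of its class; the barrier at ωB97M-V/def2-TZVP should lie within 0.7 kcal/mol of that: in the class itself that held for eight of ten or more of the steps. If nothing is added, this step's barrier at M06-2X/def2-TZVP is 1.4 kcal/mol off the one at ωB97M-V/def2-TZVP; after the median is added the sum, 20.7 kcal/mol, stands 0.5 kcal/mol away, within the allowance. The 138 steps counted do not include this step.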